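Start with what is drawn in `O=[C:3]([N:8]=[N+:4]=[N-:9])[CH2:2]COc1ccccc1`. The carbonyl carbon C3 carries its oxygen, the methylene carbon C2 and the nitrogen N8, and N8 begins a chain of three nitrogens: N8, N4, N9. From C2 a second methylene leads to an oxygen on a phenyl ring. Now you can put both sides on the board: `O=[C:3]([N:8]=[N+:4]=[N-:9])[CH2:2]COc1ccccc1>>[N:9]#[N:4].O=[C:3]=[N:8][CH2:2]COc1ccccc1`. What has to happen? C2-N8 forms, C2-C3 breaks and N8-N4 breaks, freeing `N#N` and leaving `O=[C:3]=[N:8][CH2:2]COc1ccccc1`. C3-N8 rises to a double bond.

As drawn, from left to right, this step is a Curtius rearrangement.

How high should the climb be? The forecaster pictured one concerted shift, with C2 bridging C3 and N8. It reasoned that a primary carbon would have no neighbouring heteroatom or aryl ring to help it. The phenoxy group should pull on C2 by induction, and that pull should disfavour the shift slightly. The forecaster expected the barrier to come from stretching C2-C3, and it judged the transition state early with respect to nitrogen loss. The forecaster argued that dinitrogen and the isocyanate would both be very stable. It reasoned that the new nitrogen triple bond and carbon-nitrogen double bond would outweigh the lost carbon-carbon bond, and it concluded that the step should be clearly downhill.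

One convention comes next: barriers are counted from the reactant at its lowest located minimum; unless something else is named they are given in electronic energy, in the gas phase, at ωB97M-V/def2-TZVP//B3LYP-D3(BJ)/def2-SVP. The calculation gives a barrier in electronic energy above the reactant at its lowest located minimum at ωB97M-V/def2-TZVP//B3LYP-D3(BJ)/def2-SVP in the gas phase that comes to 27.1 kcal/mol. For the height of the climb, the blind forecast of 28.0 kcal/mol for the barrier in electronic energy above the reactant at its lowest located minimum at ωB97M-V/def2-TZVP//B3LYP-D3(BJ)/def2-SVP in the gas phase was 0.9 kcal/mol too high, which counts as a hit.

What happens when you change the kind of energy? Next in line is a barrier in electronic energy with zero-point energy above the reactant at its lowest located minimum at ωB97M-V/def2-TZVP//B3LYP-D3(BJ)/def2-SVP in the gas phase that comes to 24.3 kcal/mol. The enthalpy of activation is the enthalpy difference between the transition state and the reactant, with zero-point and thermal energy included in each. For this step you find a barrier in enthalpy above the reactant at its lowest located minimum at ωB97M-V/def2-TZVP//B3LYP-D3(BJ)/def2-SVP in the gas phase that comes to 24.8 kcal/mol. Free energy comes next, with a barrier in free energy (harmonic, 1 atm) above the reactant at its lowest located minimum at ωB97M-V/def2-TZVP//B3LYP-D3(BJ)/def2-SVP in the gas phase that comes to 24.0 kcal/mol. What of the low modes? The calculation reports a barrier in free energy (low modes after Grimme, 1 atm) above the reactant at its lowest located minimum at ωB97M-V/def2-TZVP//B3LYP-D3(BJ)/def2-SVP in the gas phase that comes to 23.9 kcal/mol. And the standard state? Here we have a barrier in free energy (harmonic, 1 M) above the reactant at its lowest located minimum at ωB97M-V/def2-TZVP//B3LYP-D3(BJ)/def2-SVP in the gas phase that comes to 24.0 kcal/mol, and beside it a barrier in free energy (low modes after Grimme, 1 M) above the reactant at its lowest located minimum at ωB97M-V/def2-TZVP//B3LYP-D3(BJ)/def2-SVP in the gas phase that comes to 23.9 kcal/mol.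

From where is all this counted? So far every barrier has started from the reactant at its lowest located minimum. There is a second zero, and from it you get a barrier in electronic energy above the minimum at the reactant end of the path at ωB97M-V/def2-TZVP//B3LYP-D3(BJ)/def2-SVP in the gas phase that comes to 27.2 kcal/mol.

Where does the step lead? The path ends with a reaction energy in electronic energy between the minima at the two ends of the path at ωB97M-V/def2-TZVP//B3LYP-D3(BJ)/def2-SVP in the gas phase that comes to -52.9 kcal/mol. You also find a reaction energy in electronic energy between the minima at the two ends of the path at B3LYP-D3(BJ)/def2-SVP in the gas phase that comes to -45.2 kcal/mol. The free molecules give a reaction energy in electronic energy between the separate, relaxed molecules of the two sides at ωB97M-V/def2-TZVP//B3LYP-D3(BJ)/def2-SVP in the gas phase that comes to -54.4 kcal/mol. The blind forecast of -38.0 kcal/mol for the reaction energy in electronic energy between the separate, relaxed molecules of the two sides at ωB97M-V/def2-TZVP//B3LYP-D3(BJ)/def2-SVP in the gas phase was 16.4 kcal/mol too high.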